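`Clc1ccccc1/[N:7]=[CH:2]/[C:9]1=[C:8]([CH3:3])CCC1`

Which bonds change in the step below, and what margin belongs on a further step of its class? A methyl carbon, C3, sits on the ring carbon C8, and the neighbouring ring carbon C9 carries the imine carbon C2, whose partner N7 bears an ortho-chlorophenyl group: `Clc1ccccc1/[N:7]=[CH:2]/[C:9]1=[C:8]([CH3:3])CCC1>>Clc1ccccc1[NH:7]/[CH:2]=[C:9]1/CCC[C:8]1=[CH2:3]`. As drawn, from left to right, this step is a [1,5] sigmatropic shift of hydrogen from a methyl group, cis to the imine carbon and facing the lone pair of nitrogen, to the nitrogen of a 1-azadiene, giving a dienamine.

On the left stands an imine. C2 holds one hydrogen, with a double bond to N7 and a single bond to C9, while C8 and C9 share a ring double bond. Three methylene groups complete the carbocycle of the reactant, a five-membered ring. C3, C8, C9, C2 and N7 form a chain of five atoms, with alternating double and single bonds from C8 to N7. C3 carries three hydrogens, H3 among them, and N7 carries none.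

On the right stands the dienamine, whose ring has no double bond inside it. The new bond on this side is H3-N7, and the bond that is gone is H3-C3: H3 passes from C3 to N7. C3-C8 rises to a double bond, and C9-C2 rises to a double bond. C8-C9 drops to a single bond, and C2-N7 drops to a single bond. C3 is now a terminal methylene with two hydrogens. N7 now bears the former H3, C2 and the aryl group. C8 and C9 are adjacent ring carbons, each the root of an exocyclic double bond.

Electronic energies in the gas phase are used throughout; each reaction energy is taken between the reactant and the product, each at its lowest located minimum; one set of geometries, optimised at B3LYP-D3(BJ)/def2-SVP, serves both levels. For this step the calculation gives a reaction energy of 3.2 kcal/mol at M06-2X/def2-TZVP and of 4.6 kcal/mol at ωB97M-V/def2-TZVP: the reaction energy shifts by +1.4 kcal/mol. Among the 193 steps counted for this class, shifts run from +0.6 kcal/mol to +1.5 kcal/mol in eight cases of ten, with a median of +1.1 kcal/mol; this step is among those counted and lies inside that span. On a further step of the class, its reaction energy at M06-2X/def2-TZVP plus 1.1 kcal/mol stands for the one at ωB97M-V/def2-TZVP, usually to within 0.5 kcal/mol, as far as that span reaches from the median; it is the shift's spread that the margin measures: how near either level comes to the true value is another matter. On this step: 3.2 kcal/mol plus 1.1 kcal/mol gives 4.3 kcal/mol; the value computed at ωB97M-V/def2-TZVP is 4.6 kcal/mol; the two values lie 0.3 kcal/mol apart, inside the margin; without the median shift the two values lie 1.4 kcal/mol apart.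

How often such an estimate holds was counted on some computed cases of the class; for further cases it may hold less often.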